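How high is the barrier when this sulfonyl azide meets this alkyne, given that I keep seeing several numbers for one saddle point?

Let us begin with the drawing: `CS(=O)(=O)[N:2]=[N+:7]=[N-:5].C[C:8]#[C:1]c1ncco1>>CS(=O)(=O)[n:2]1[n:7][n:5][c:1](-c2ncco2)[c:8]1C`. On the left, N2 carries the methanesulfonyl group, N7 stands in the middle of the azide chain and N5 is its free end. In the alkyne, C8 carries a methyl group and C1 carries the oxazole ring. Two bonds form, N2-C8 and N5-C1, and the atoms N2, N7, N5, C1 and C8 close a five-membered ring.

The step drawn here, read from left to right, is a 1,3-dipolar cycloaddition of an azide to an alkyne.

What could be guessed from these structures alone? The forecaster reasoned that the methanesulfonyl group would pull down the frontier orbitals of the azide. It reasoned that this should make the azide a more reactive dipole. The forecaster expected a polarity match with the conjugated alkyne to lower the barrier. The alkyne should lose its conjugation with the oxazole ring as C1 and C8 rehybridize. Its two substituted ends should also get in the way of the azide. The forecaster weighed these effects against each other to reach its figure for the barrier.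

For the reaction energy, the forecaster expected a strongly exothermic step. It reasoned that a triple bond and a high-energy azide would give way to two new sigma bonds and a triazole ring. It assumed that new conjugation in the product would offset the conjugation lost from the alkyne.

For the height of the climb, here the level is ωB97M-V/def2-TZVP//B3LYP-D3(BJ)/def2-SVP in the gas phase, energies are told in electronic energy and a barrier is measured from the complex of the two partners, save where something else is named. The calculation finds a barrier of 24.9 kcal/mol above the complex of the two partners, in electronic energy at ωB97M-V/def2-TZVP//B3LYP-D3(BJ)/def2-SVP in the gas phase. The blind forecast of 24.0 kcal/mol for the barrier in electronic energy above the complex of the two partners at ωB97M-V/def2-TZVP//B3LYP-D3(BJ)/def2-SVP in the gas phase lies 0.9 kcal/mol under the calculated value and counts as a hit.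

That figure is one kind of energy among several, and we can go through them in turn. Zero-point energy is the vibrational energy that a molecule keeps even in its lowest state. With this term included, the saddle point has a barrier of 25.0 kcal/mol above the complex of the two partners, in electronic energy with zero-point energy at ωB97M-V/def2-TZVP//B3LYP-D3(BJ)/def2-SVP in the gas phase. Enthalpy comes next, with a barrier of 23.9 kcal/mol above the complex of the two partners, in enthalpy at ωB97M-V/def2-TZVP//B3LYP-D3(BJ)/def2-SVP in the gas phase. The harmonic treatment of free energy brings a barrier of 28.1 kcal/mol above the complex of the two partners, in free energy (harmonic, 1 atm) at ωB97M-V/def2-TZVP//B3LYP-D3(BJ)/def2-SVP in the gas phase. Handling the low modes differently brings a barrier of 26.7 kcal/mol above the complex of the two partners, in free energy (low modes after Grimme, 1 atm) at ωB97M-V/def2-TZVP//B3LYP-D3(BJ)/def2-SVP in the gas phase. Turning to the other standard state, the harmonic treatment shows a barrier of 28.1 kcal/mol above the complex of the two partners, in free energy (harmonic, 1 M) at ωB97M-V/def2-TZVP//B3LYP-D3(BJ)/def2-SVP in the gas phase. The low-mode treatment there shows a barrier of 26.7 kcal/mol above the complex of the two partners, in free energy (low modes after Grimme, 1 M) at ωB97M-V/def2-TZVP//B3LYP-D3(BJ)/def2-SVP in the gas phase.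

Now keep the geometries and vary the method. On the geometries optimised at B3LYP-D3(BJ)/def2-SVP, the saddle point's and those of the minima on both sides, the barrier in electronic energy above the complex of the two partners in the gas phase comes to 21.5 kcal/mol at B3LYP-D3(BJ)/def2-SVP, 19.6 kcal/mol at B3LYP-D3(BJ)/6-31G(d), 25.1 kcal/mol at M06-2X/6-311+G(d,p), 21.1 kcal/mol at PBE0-D3(BJ)/def2-SVP and 24.9 kcal/mol at ωB97M-V/def2-TZVP. Each of these can be set beside the geometry's own method. Set against B3LYP-D3(BJ)/def2-SVP, B3LYP-D3(BJ)/6-31G(d)//B3LYP-D3(BJ)/def2-SVP lowers the barrier, counted from the complex of the two partners, by 1.9 kcal/mol; both barriers are in electronic energy in the gas phase. Likewise, set against B3LYP-D3(BJ)/def2-SVP, M06-2X/6-311+G(d,p)//B3LYP-D3(BJ)/def2-SVP raises the barrier, counted from the complex of the two partners, by 3.6 kcal/mol; both barriers are in electronic energy in the gas phase. In the same way, set against B3LYP-D3(BJ)/def2-SVP, PBE0-D3(BJ)/def2-SVP//B3LYP-D3(BJ)/def2-SVP moves the barrier, counted from the complex of the two partners, by 0.4 kcal/mol: the two values count as about the same; both barriers are in electronic energy in the gas phase.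

Last comes the medium, with two continuum models for each of two solvents. For acetonitrile, the barrier, counted from the complex of the two partners, rises by 1.3 kcal/mol on the way from the gas phase into a conductor-like polarizable continuum model of acetonitrile, at B3LYP-D3(BJ)/def2-SVP, in electronic energy. With its second model, the barrier, counted from the complex of the two partners, moves by 0.9 kcal/mol on the way from the gas phase into the SMD (solvation model based on density) continuum model of acetonitrile, at B3LYP-D3(BJ)/def2-SVP, in electronic energy: the two values count as about the same. For toluene, the barrier, counted from the complex of the two partners, moves by 0.7 kcal/mol on the way from the gas phase into a conductor-like polarizable continuum model of toluene, at B3LYP-D3(BJ)/def2-SVP, in electronic energy: the two values count as about the same. With the second model here, the barrier, counted from the complex of the two partners, moves by 0.1 kcal/mol on the way from the gas phase into the SMD (solvation model based on density) continuum model of toluene, at B3LYP-D3(BJ)/def2-SVP, in electronic energy: the two values count as about the same.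

Where does the step lead? The path ends with a reaction energy that comes to -61.8 kcal/mol between the minima at the two ends of the path, in electronic energy at B3LYP-D3(BJ)/def2-SVP in the gas phase. Beside it stands a reaction energy that comes to -62.6 kcal/mol between the minima at the two ends of the path, in electronic energy at ωB97M-V/def2-TZVP//B3LYP-D3(BJ)/def2-SVP in the gas phase. The blind forecast of -54.0 kcal/mol for the reaction energy in electronic energy between the minima at the two ends of the path at ωB97M-V/def2-TZVP//B3LYP-D3(BJ)/def2-SVP in the gas phase lies 8.6 kcal/mol over the calculated value.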